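The diene `[CH2:4]=[CH:6][C:7](=[CH2:8])F` carries a fluorine on C7, one of its two inner carbons, while the end carbons C4 and C8 are plain methylene groups. In `[CH2:1]=[CH:2]C(N)=O` the carboxamide group sits on C2, and C1 is an unsubstituted methylene end. C4-C2 forms and C8-C1 forms, so a ring closes to `NC(=O)[C@H:2]1[CH2:4][CH:6]=[C:7](F)[CH2:8][CH2:1]1`. C6-C7 rises to a double bond, while C4-C6, C7-C8 and C1-C2 drop to single bonds. The transition state is exo, with the diene s-cis.

How high should the climb be? The forecaster reasoned that the carboxamide makes its alkene a reasonable partner for the diene. It reasoned that fluorine on the inner carbon would neither help nor hurt the diene. The forecaster also thought that the exo arrangement should cost something extra. For the reaction energy it reasoned that two pi bonds are traded for two sigma bonds, and it expected the substituents to change that trade hardly at all.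

A convention comes before any energy: what follows is electronic energy at ωB97M-V/def2-TZVP on geometries from B3LYP-D3(BJ)/def2-SVP in the gas phase wherever nothing else is named, with each barrier counted from the separated molecules. For the saddle point the calculation finds a 17.6 kcal/mol barrier in electronic energy above the separated molecules at ωB97M-V/def2-TZVP//B3LYP-D3(BJ)/def2-SVP in the gas phase. The blind forecast of 22.5 kcal/mol for the barrier in electronic energy above the separated molecules at ωB97M-V/def2-TZVP//B3LYP-D3(BJ)/def2-SVP in the gas phase came out 4.9 kcal/mol too high. Across the whole step there is a -47.3 kcal/mol reaction energy in electronic energy between the separate, relaxed molecules of the two sides at ωB97M-V/def2-TZVP//B3LYP-D3(BJ)/def2-SVP in the gas phase. On that second quantity, the blind forecast of -38.0 kcal/mol for the reaction energy in electronic energy between the separate, relaxed molecules of the two sides at ωB97M-V/def2-TZVP//B3LYP-D3(BJ)/def2-SVP in the gas phase came out 9.3 kcal/mol too high.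

What does the kind of energy do to this number? With vibrations in their ground state included, going from electronic energy to electronic energy with zero-point energy at B3LYP-D3(BJ)/def2-SVP in the gas phase raises the barrier, counted from the separated molecules, by 1.8 kcal/mol. The enthalpy of activation is the gap in heat content between the transition state and the starting point of the count. For this step the calculation has an 18.6 kcal/mol barrier in enthalpy above the separated molecules at ωB97M-V/def2-TZVP//B3LYP-D3(BJ)/def2-SVP in the gas phase. The free energy is the next kind, and going from electronic energy to free energy (harmonic, 1 atm) at B3LYP-D3(BJ)/def2-SVP in the gas phase raises the barrier, counted from the separated molecules, by 14.9 kcal/mol. With the other treatment of the low modes, going from electronic energy to free energy (low modes after Grimme, 1 atm) at B3LYP-D3(BJ)/def2-SVP in the gas phase raises the barrier, counted from the separated molecules, by 15.3 kcal/mol. At the other standard state the same saddle point has a 30.6 kcal/mol barrier in free energy (harmonic, 1 M) above the separated molecules at ωB97M-V/def2-TZVP//B3LYP-D3(BJ)/def2-SVP in the gas phase.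

From where is the barrier counted? The two partners can first form a complex, and from there the computed value is a 19.7 kcal/mol barrier in electronic energy above the complex of the two partners at ωB97M-V/def2-TZVP//B3LYP-D3(BJ)/def2-SVP in the gas phase. On the geometry level itself, counted from the complex of the two partners the barrier in electronic energy at B3LYP-D3(BJ)/def2-SVP in the gas phase is 3.4 kcal/mol higher than counted from the separated molecules. The depth of the complex is no sharp number here: in a double-zeta basis close partners borrow each other's basis functions, and that lowers both the complex and the transition state by a few kcal/mol against the separated molecules.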